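`C[C@@:6]1(c2ccc(Br)cc2)[CH2:5][CH:3]=[N:9]1`

C5-C6 is the bond that has to be broken in `C[C@@:6]1(c2ccc(Br)cc2)[CH2:5][CH:3]=[N:9]1>>C/[C:6](c1ccc(Br)cc1)=[N:9]/[CH:3]=[CH2:5]`, and no pair of atoms gains a connection that it lacked in the reactant. The reactant is a four-membered ring of three carbons and one nitrogen, running C6, C5, C3, N9 and back to C6, with a double bond between C3 and N9. C6 is the saturated ring carbon bonded to N9; it carries a methyl group and a phenyl ring with a bromine atom para to the ring attachment, and it is a stereocentre as drawn. C5, its neighbour in the ring, is a methylene carbon, and C3 bears one hydrogen. N9 bears no group outside the ring. The ring opens as C5-C6 breaks. In the same step C5-C3 rises to a double bond, N9-C6 rises to a double bond, and C3-N9 drops to a single bond. The product is an open chain in which N9 links C3 and C6: C5 is now a methylene end, C3 a vinyl carbon, and C6 the carbon end of the new double bond to nitrogen. As drawn, the bromophenyl ring and C3 stand on the same side of that double bond. This reaction's class has a card (a summary in numbers, counted over reactions of one class), which rests on 46 reactions of our own computing; each is, as drawn, a four-electron ring opening of a 1-azetine; they all start from a 1-azetine with a methoxy or phenyl group at position 2 and a group at position 4, or a 4-methyl-1-azetine with a second group at position 4; for each the path counted is the one that forms the new carbon-nitrogen double bond in the (Z) form. At ωB97M-V/def2-TZVP//B3LYP-D3(BJ)/def2-SVP in the gas phase, all energies are electronic; a barrier counts from the minimum at the reactant end of the path. 37.6 kcal/mol is the card's median barrier, and 35.7 kcal/mol to 41.6 kcal/mol holds eight of ten of its barriers. Estimating each member by the median of all the others gives a mean absolute error of 1.8 kcal/mol, and 65% of the members come out within two kcal/mol. Made without this reaction, the estimate is 37.7 kcal/mol. Computed, this reaction's barrier comes to 37.6 kcal/mol. Held against the range that eight in ten of the card's barriers fill, this barrier lies inside it. At 0.1 kcal/mol too high, the estimate's miss is smaller than the card's mean error of 1.8 kcal/mol. At the saddle point, in eight of ten of the card's reactions C5-C6 measures between 2.15 Å and 2.19 Å; the card's estimate is 2.17 Å, the calculated length 2.17 Å.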